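The bonds to be made and broken carry their labels in the reaction as drawn, `[H]/N=[C:9]1/C(C)[CH:4]=[CH:3][C:6]1=O>>[H]/N=[C:9]1/C(C)[CH:4]1[CH:3]=[C:6]=O`. A class means here the same pattern of bonds that form, break or change their order, between the same elements; its members are steps of two public data sets, computed anew. The step is an isomerisation: one molecule on each side of the arrow, with the same atoms in both. The reactant is a five-membered carbon ring, running from C9 through an unlabelled ring carbon to C4, C3 and C6, and from C6 back to C9. C9 is an imine carbon, and the nitrogen doubly bonded to it bears one hydrogen. C6 is a ketone carbon, doubly bonded to oxygen. The two neighbouring ring atoms C6 and C9 thus each carry a double bond to an atom outside the ring, and C6-C9 is the bond that joins them. The unlabelled ring carbon stands between C9 and C4 and bears a methyl group and one hydrogen. C4 and C3 each bear one hydrogen and share the ring's carbon-carbon double bond, and C3 is attached to the ketone carbon C6. In the step, C6-C9 breaks and the ring opens between the ketone carbon and the imine carbon. C9-C4 forms across the ring. C3-C4 drops to a single bond. C6-C3 rises to a double bond. At the saddle point the reacting atoms C9, C4, C3 and C6 form a ring of four atoms. New in the product is a three-membered ring of C9, C4 and the methyl-bearing carbon, with the imine still on C9. C4 now bears a ketene chain, attached through C3, and C6 is its end carbon, doubly bonded to both C3 and oxygen. On geometries from B3LYP-D3(BJ)/def2-SVP throughout: electronic energies in the gas phase, with barriers from the minimum at the reactant end of the path. From B3LYP/def2-SVP to B3LYP-D3(BJ)/def2-SVP this step's barrier goes from 84.2 kcal/mol to 84.5 kcal/mol: by +0.3 kcal/mol. The 808 steps of its class computed alike show -0.4 kcal/mol in the median for that change, eight of ten between -1.4 kcal/mol and +0.4 kcal/mol: this step lies inside that span. The class's median move, -0.4 kcal/mol, is small: what counts on a next step of this class computed alike is the allowance: the barrier at B3LYP/def2-SVP with the median added came within 1.0 kcal/mol of the barrier at B3LYP-D3(BJ)/def2-SVP in eight of ten or more of these steps. For this step too the sum came within the allowance: 83.8 kcal/mol, 0.7 kcal/mol from its barrier at B3LYP-D3(BJ)/def2-SVP; with nothing added the two barriers lie 0.3 kcal/mol apart; this step is one of the 808 steps counted.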